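`BrC1(Br)CC(=[S:7])C1.C1CC1[C:5](=[O:2])[O:3][OH:1]`

Start with what you can read off the drawing. The thiocarbonyl compound is a four-membered carbon ring with two bromines on one ring carbon. Its sulfur, S7, stands on the ring carbon across from them. In the peracid a cyclopropyl group sits on C5, which also carries O2 and O3; O3 is joined to O1, and O1 bears H1. Here is the step: `BrC1(Br)CC(=[S:7])C1.C1CC1[C:5](=[O:2])[O:3][OH:1]>>BrC1(Br)CC(=[S:7]=[O:1])C1.C1CC1[C:5]([OH:2])=[O:3]`. As drawn, from left to right, this step is an oxidation of a thiocarbonyl compound at sulfur to a sulfine (a thiocarbonyl oxide) by a peracid.

Which bonds must change? S7-O1 forms, H1-O2 forms, O1-H1 breaks and O1-O3 breaks. So O1 ends up on S7, and H1 ends up on O2.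

What would you guess from these structures? One would expect the thiocarbonyl sulfur to be large, soft and very nucleophilic, and to engage the peroxide oxygen O1 readily. The two bromines should temper that only modestly. The forecaster concluded that the barrier should be low. It reasoned that so nucleophilic a sulfur should make the transition state early. S7-O1 should start to form first, and O1-O3 should break as the new bond tightens. H1 should move from O1 to O2 only after the transition state, so the path should run in two stages: oxygen transfer first, proton relocation second.

Now let us walk along the path. The setting, unless another is named: electronic energy, B3LYP-D3(BJ)/def2-SVP, the gas phase, with a barrier measured from the complex of the two partners. The bond orders are of Wiberg's kind, in the IAO basis.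

Where does the transition state lie? The transition state is reached at 51% of the stretch of the path in which the bonds change. Watch S7-O1 and O1-O3 at that point: 51% into the stretch of the path in which the bonds change, the electronic energy at B3LYP-D3(BJ)/def2-SVP in the gas phase stands at 18.8 kcal/mol above the complex of the two partners; S7-O1 is 2.09 Å long (bond order 0.50), H1-O2 is 1.62 Å long (0.16), O1-H1 is 1.01 Å long (0.70), O1-O3 is 1.88 Å long (0.46).

How high is the climb? The calculation gives a barrier of 24.5 kcal/mol at ωB97M-V/def2-TZVP//B3LYP-D3(BJ)/def2-SVP in the gas phase, in electronic energy, above the complex of the two partners. On the path you are following, the figure is a barrier of 18.8 kcal/mol at B3LYP-D3(BJ)/def2-SVP in the gas phase, in electronic energy, above the complex of the two partners. The blind forecast of 9.0 kcal/mol for the barrier in electronic energy above the complex of the two partners at B3LYP-D3(BJ)/def2-SVP in the gas phase lies 9.8 kcal/mol under the calculated value.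

How far have the bonds come at the top? The blind forecast that the transition state would be early holds: judged by how far the bond changes have come at the transition state, 31% on average (under 40% early, over 60% late), the transition state is early; the per cent of the stretch says where it lies on the way, which is another measure.

Do the bonds change together or one after the other? Along the path O1-O3 changes before O1-H1, and along the path O1-H1 lags behind S7-O1. As for H1, along the path H1-O2 and O1-H1 change together. Now take the two bonds at O1 that involve the heavy atoms: O1-O3 reaches half of its change at 49% of the stretch of the path in which the bonds change, and S7-O1 reaches half of its change at 60% of that stretch. S7-O1 against O1-O3: the blind forecast that S7-O1 would change before O1-O3 along the path has the numbers leaning against it: they put O1-O3 ahead, though not by enough on every measure for a firm call. The forecast that the path would run in two stages does not hold: along the path the bonds change in one stage.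

Now turn to O1-H1 and H1-O2: 99% into the stretch of the path in which the bonds change, the electronic energy at B3LYP-D3(BJ)/def2-SVP in the gas phase stands at 10.2 kcal/mol below the complex of the two partners; S7-O1 is 1.66 Å long (bond order 1.10), H1-O2 is 1.03 Å long (0.65), O1-H1 is 1.52 Å long (0.20), O1-O3 is 2.27 Å long (0.04). At 99% of that stretch the path is not yet at its end: the energy there lies 30.5 kcal/mol above the minimum at the product end of the path. The step has a reaction energy of -40.7 kcal/mol at B3LYP-D3(BJ)/def2-SVP in the gas phase, in electronic energy, between the minima at the two ends of the path. Oxidised sulfur needs a larger basis than def2-SVP. B3LYP-D3(BJ)/def2-SVP puts this step's reaction energy too high: on the same geometries ωB97M-V/def2-TZVP gives -52.1 kcal/mol.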